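`C=[C:1]([O:11]C)[CH:13](C)[N:8]=O>>C=[C:1]=[CH:13]C.C[O:11][N:8]=O` is the first reaction, and `N[C:10](=O)[CH2:12][O:6][NH2:2]>>[H]/[N:2]=[O+:6]/[CH2-:12].N[CH:10]=O` is the second reaction. Both are drawn with labels on the atoms whose bonds change. I read them the way I read any scheme: what goes in, what is cut, what is made.

Take the first reaction. What goes in is a single molecule, `C=[C:1]([O:11]C)[CH:13](C)[N:8]=O`. It is a methyl enol ether with a terminal methylene group. C1 is the inner carbon of that double bond and carries the methoxy oxygen, O11. Next to it stands C13, a saturated carbon with a hydrogen, a methyl group and a nitroso group, whose nitrogen is N8. The ether oxygen and the nitroso nitrogen thus hang on neighbouring carbons. Three bonds are made or cut. O11-N8 forms. C13-N8 breaks, and C1-O11 breaks. C13-C1 rises to a double bond. At the transition state the reacting atoms C1, O11, N8 and C13 form a ring of four atoms. Two molecules come out. One is `C=[C:1]=[CH:13]C`, an allene with a methyl group at one end, in which C1 is the middle carbon with a double bond on each side. The other is `C[O:11][N:8]=O`, methyl nitrite. The methoxy group has moved from carbon to nitrogen with its methyl group untouched, and the nitroso oxygen stays on its nitrogen. Every hydrogen keeps its partner. How high is the barrier to this exchange?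

The level is ωB97M-V/def2-TZVP on geometries from B3LYP-D3(BJ)/def2-SVP in the gas phase throughout; each barrier is counted from the minimum at the reactant end of the path. Temperature 298.15 K; zero-point and thermal terms from the frequencies at B3LYP-D3(BJ)/def2-SVP. The first reaction's barrier in kcal/mol: electronic energy 78.2; with zero-point energy 74.3; enthalpy 74.7; free energy (harmonic, 1 atm) 73.8; free energy (low modes after Grimme, 1 M) 73.9.

Now the second reaction. Its starting material is `N[C:10](=O)[CH2:12][O:6][NH2:2]`, again one molecule. It is a primary amide whose carbonyl carbon is C10. C10 is bonded to the methylene carbon C12, C12 to the oxygen O6, and O6 to the amino nitrogen N2. H2 is one of the two hydrogens on N2. Here too three bonds are made or cut. C10-H2 forms. C12-C10 breaks, and N2-H2 breaks. The hydrogen travels from one end of the chain to the carbonyl carbon at the other, and the amide carbon lets go of its methylene neighbour. One product is `N[CH:10]=O`, formamide, where the former H2 now sits on C10. The other is `[H]/[N:2]=[O+:6]/[CH2-:12]`, a chain of three heavy atoms. In it the drawing puts a double bond between nitrogen and oxygen, a positive formal charge on O6 and a negative one on C12. The amide nitrogen and the carbonyl oxygen take no part in the bond changes. What does this barrier come to?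

For the second reaction, in kcal/mol: 80.0 in electronic energy, 75.4 with zero-point energy, 75.2 as an enthalpy, 75.8 as a free energy (harmonic, 1 atm), 75.6 as a free energy (low modes after Grimme, 1 M).

Set the two schemes next to each other. Each starts from one open-chain molecule and ends with two pieces. Each makes one bond and cuts two. In each, a group leaves one atom and lands on another atom of the same molecule while the skeleton between them comes apart. The traveller differs: a methoxy group through its oxygen in one scheme, a lone hydrogen in the other. The products differ as well. The allene and the nitrite are drawn free of formal charges, whereas formamide comes with a partner that is drawn with two. The functional groups have nothing in common either: enol ether and nitroso group on one side, amide and aminooxy group on the other.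

Sorted by what the drawings show, one or more of the bonds that form or break in the second reaction end at a hydrogen atom, in the first reaction none does; both start from one molecule and end as more than one. What does zero-point energy do to each barrier? In the calculation, adding zero-point energy moves the second reaction's barrier by -4.6 kcal/mol and the first reaction's by -3.9 kcal/mol: the second reaction's step is the lower by 0.7 kcal/mol. And the step from enthalpy on to free energy? From enthalpy to free energy (harmonic, 1 atm) the second reaction's barrier shifts by +0.6 kcal/mol and the first reaction's by -0.9 kcal/mol; 1.5 kcal/mol lies between the two steps, and the higher one is the second reaction's. Where does each zero-point step stand among other computed reactions of its own kind? -3.9 kcal/mol is the first reaction's zero-point step; the 4,051 computed reactions from one molecule with no hydrogen among the atoms whose bonds form or break have a median of -1.8 kcal/mol, with the first tenth at -3.3 kcal/mol and the last at -0.8 kcal/mol: it lies below the first. Among the 2,900 computed reactions from one molecule with a hydrogen among the atoms whose bonds form or break the zero-point step has a median of -3.7 kcal/mol and its first and last tenth at -5.5 kcal/mol and -2.6 kcal/mol: the second reaction's, -4.6 kcal/mol, lies between these two tenths. Next comes the standard state. A move of the standard state from 1 atm to 1 M changes neither free-energy barrier: one species goes in and one saddle point comes out in each reaction. What happens to the gap between the two barriers along the way? The computed result: counted as the first reaction's barrier less the second's, the gap is -1.8 kcal/mol in electronic energy and -1.7 kcal/mol in free energy (low modes after Grimme, 1 M): it has moved by less than 1.0 kcal/mol. On the zero-point step itself, as in 82 of 100 pairs of this kind, the reaction with a hydrogen among the atoms whose bonds form or break has the lower zero-point step.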